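I start with what the forecaster could see, and what it could not. It saw the two drawn structures, the list of bonds that change, and the shape asked about. It saw no energy, no length, no bond order.

Let me look at the same drawings. The reactant is `CO[C:2](=[CH2:3])[O:1][CH2:8]/[CH:7]=[CH:9]/C(N)=O`. C2 carries a methoxy group, a double bond to the methylene C3, and the oxygen O1. O1 is tied to C8, C8 to C7, and C7 is doubly bonded to C9. C9 bears the primary amide group. The product is `CO[C:2]([CH2:3][C@H:9](C(N)=O)[CH:7]=[CH2:8])=[O:1]`. I read off the changes. C3-C9 forms. O1-C8 breaks. C2-O1 rises to a double bond, and so does C8-C7. C3-C2 drops to a single bond, and C7-C9 drops to a single bond as well. The reacting atoms form a ring of six at the transition state, in a boat, with the amide carbonyl group s-trans to the reacting double bond beside it.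

Now the reasoning from the structures alone. The forecaster reasoned that the methoxy group on C2 pushes electron density into the enol ether. It reasoned that this should make C3 a stronger nucleophile and should ease the cleavage of O1-C8. The forecaster thought that the amide group on C9 would help bond formation at that carbon. Both effects were expected to bring the barrier down from that of a bare allyl vinyl ether. Against this, the forecaster argued that the boat would suffer eclipsing and a flagpole-type interaction across the ring. It weighed these and guessed its barrier from that balance. For the geometry, the forecaster expected bond breaking to run a little in front of bond making. The new carbon-carbon contact should therefore be long, and the carbon-oxygen bond should be stretched beyond its resting length. The forecaster judged that both bonds would stand roughly midway along their coordinates, so it expected a central transition state.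

That is the forecast. I turn to the calculation, geometry at the start. I check that I have a true saddle point: the optimised structure has a single imaginary frequency of 392i cm-1. How long is the new contact there? The saddle point shows a C3-C9 distance of 2.56 Å at the transition state, against a C3-C9 distance of 1.54 Å at the product end of the path. The blind forecast of 2.30 Å for C3-C9 at the transition state came out 0.26 Å too short.

Next the bond to oxygen. It starts from an O1-C8 distance of 1.45 Å at the reactant end of the path, and the saddle point has an O1-C8 distance of 1.89 Å at the transition state. On this length, the forecast of 1.95 Å for O1-C8 came out 0.06 Å too long, which counts as a hit.

Now I need an energy, and a convention for it. Throughout, energies are given in free energy (low modes after Grimme, 1 M) at PBE0-D3(BJ)/def2-TZVP//B3LYP-D3(BJ)/def2-SVP in the gas phase, unless something else is named, and a barrier is counted from the reactant at its lowest located minimum. How high is the climb? The computed answer is a barrier of 23.8 kcal/mol in free energy (low modes after Grimme, 1 M) above the reactant at its lowest located minimum at PBE0-D3(BJ)/def2-TZVP//B3LYP-D3(BJ)/def2-SVP in the gas phase. The blind forecast of 29.0 kcal/mol for the barrier in free energy (low modes after Grimme, 1 M) above the reactant at its lowest located minimum at PBE0-D3(BJ)/def2-TZVP//B3LYP-D3(BJ)/def2-SVP in the gas phase came out 5.2 kcal/mol too high.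

I also want to know where the step ends. The calculation finds a reaction energy in free energy (low modes after Grimme, 1 M) between the separate, relaxed molecules of the two sides at PBE0-D3(BJ)/def2-TZVP//B3LYP-D3(BJ)/def2-SVP in the gas phase that comes to -33.7 kcal/mol.

The remaining question is how far the bonds have come at the saddle point. A word on the measures: the charges are IAO charges and the bond orders are of Wiberg's kind, in the IAO basis, at B3LYP-D3(BJ)/def2-SVP. I take the two bonds one at a time. C3-C9 stands at 21% of its change in bond order at the transition state. O1-C8 stands at 49% of its change in bond order. Then the mean: on average the two forming and breaking bonds stand at 35% of their change in bond order. As to the place of the saddle point on the path, the blind forecast that the transition state would be central does not hold: the saddle point is early.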